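`C=[C:4]=[N:8][CH:6]1[O:1][C:2]1(N)[CH3:7]`

Six atoms carry the change: C7, C2, O1, C6, N8 and C4, and at the saddle point these reacting atoms form a ring of six. The starting molecule is `C=[C:4]=[N:8][CH:6]1[O:1][C:2]1(N)[CH3:7]`. In it O1, C2 and C6 make up a three-membered ring as drawn; C2 bears an amino group and the methyl carbon C7, while C6 bears N8, which is double-bonded to C4, and C4 is double-bonded in turn to a terminal methylene carbon.

What has to happen to reach `C=[C:4](/[N:8]=[CH:6]\[C:2](N)=[O:1])[CH3:7]`? The methyl group changes its place: C7-C2 breaks and C7-C4 forms. In the small ring, C6-O1 breaks. In the drawn structures C2-O1 rises to a double bond, C6-N8 rises to a double bond, and C4-N8 drops to a single bond. The product is an open chain with an amide group at one end and a methyl-bearing alkene carbon at the other.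

How high is the saddle point for moving a methyl carbon across this ring of reacting atoms, and what does the chain give back at the far end? A convention comes ahead of any energy: what follows is electronic energy at B3LYP-D3(BJ)/def2-SVP in the gas phase wherever nothing else is named, with each barrier counted from the minimum at the reactant end of the path. The geometry's own level yields a barrier in electronic energy above the minimum at the reactant end of the path at B3LYP-D3(BJ)/def2-SVP in the gas phase that comes to 59.3 kcal/mol. For the whole step it yields a reaction energy in electronic energy between the minima at the two ends of the path at B3LYP-D3(BJ)/def2-SVP in the gas phase that comes to -42.0 kcal/mol.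

What does the dispersion term contribute to that number? With the term left out, single points on the same optimised structures show a barrier in electronic energy above the minimum at the reactant end of the path at B3LYP/def2-SVP//B3LYP-D3(BJ)/def2-SVP in the gas phase that comes to 61.0 kcal/mol. Stated as a difference, at B3LYP-D3(BJ)/def2-SVP, in electronic energy, the D3(BJ) dispersion term lowers the barrier, counted from the minimum at the reactant end of the path, by 1.7 kcal/mol. The accompanying value between the end points is a reaction energy in electronic energy between the minima at the two ends of the path at B3LYP/def2-SVP//B3LYP-D3(BJ)/def2-SVP in the gas phase that comes to -41.0 kcal/mol.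

What does the next level on these structures say? Here the single points show a barrier in electronic energy above the minimum at the reactant end of the path at M06-2X/def2-TZVP//B3LYP-D3(BJ)/def2-SVP in the gas phase that comes to 70.5 kcal/mol. As for the shift, set against B3LYP-D3(BJ)/def2-SVP, M06-2X/def2-TZVP//B3LYP-D3(BJ)/def2-SVP raises the barrier, counted from the minimum at the reactant end of the path, by 11.2 kcal/mol, both in electronic energy in the gas phase. Beside it stands a reaction energy in electronic energy between the minima at the two ends of the path at M06-2X/def2-TZVP//B3LYP-D3(BJ)/def2-SVP in the gas phase that comes to -34.5 kcal/mol.

And the remaining level? Its single points show a barrier in electronic energy above the minimum at the reactant end of the path at ωB97M-V/def2-TZVP//B3LYP-D3(BJ)/def2-SVP in the gas phase that comes to 68.2 kcal/mol. The step as a whole comes with a reaction energy in electronic energy between the minima at the two ends of the path at ωB97M-V/def2-TZVP//B3LYP-D3(BJ)/def2-SVP in the gas phase that comes to -37.3 kcal/mol. As for the shift, set against B3LYP-D3(BJ)/def2-SVP, ωB97M-V/def2-TZVP//B3LYP-D3(BJ)/def2-SVP raises the barrier, counted from the minimum at the reactant end of the path, by 9.0 kcal/mol, both in electronic energy in the gas phase.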